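A forecaster working from the drawn structures alone had before it the reaction, the bonds that change, the level, the medium and the question asked, and it had no number from the calculation. The reaction as drawn is `C=C(C(=O)OC)/[CH:8]=[CH:2]\[CH:6]=[CH:4]/[CH2:9]C(F)(F)F>>C=C(C(=O)OC)[CH2:8]/[CH:2]=[CH:6]\[CH:4]=[CH:9]\C(F)(F)F`. As drawn, from left to right, this step is a [1,5]-sigmatropic hydrogen shift.

The structures can be read directly. C9 bears the trifluoromethyl group, and in the reactant it is saturated and holds H9. C8 is joined to C2 and to the carbon that carries the ester group and a methylene end. In the reactant C2-C8 and C4-C6 are double bonds, while C6-C2 and C9-C4 are single bonds. H9-C9 breaks and H9-C8 forms. C9-C4 rises to a double bond, C6-C2 rises to a double bond, C4-C6 drops to a single bond and C2-C8 drops to a single bond. In the product C8 is saturated and holds the former H9, and C9 is the end of a double bond.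

The forecaster pictured a transition state with H9 shared between C9 and C8 and the carbon framework delocalized. It reasoned that the hydrogen must stretch away from C9 and bend out of the diene plane. It expected the barrier to come from this stretching and bending. The forecaster thought that the substituents would leave the concerted character of the step in place. The forecaster reasoned that C8 would lose its conjugation with the ester-bearing vinyl group on becoming saturated. It judged that the trifluoromethyl group would stabilize the new double bond at C9 less than that vinyl group would stabilize the diene. The product should therefore be somewhat less stable than the reactant. The transition state should accordingly lean a little toward the product side. The forecaster expected H9-C8 to be slightly shorter than H9-C9 at that point, with the hydrogen midway in character. Despite that lean the forecaster judged the geometry central.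

The calculation locates a saddle point between the two structures, and it has a single imaginary frequency of 1597i cm-1. The path has a single stage. In the motion across the saddle, H9-C8 makes up 50% of the stretching of the two forming and breaking bonds in the imaginary mode, and H9-C9 makes up 50% of the stretching of the two forming and breaking bonds in the imaginary mode.

The geometry of the moving hydrogen is the next matter. The path starts with H9-C9 measuring 1.10 Å at the reactant end of the path, and the saddle point has H9-C9 measuring 1.43 Å at the transition state. The forecast of 1.46 Å for H9-C9 was 0.03 Å too long, which counts as a hit. On the receiving side the path ends with H9-C8 measuring 1.10 Å at the product end of the path, and the saddle point has H9-C8 measuring 1.45 Å at the transition state. The forecast of 1.42 Å for H9-C8 was 0.03 Å too short, which counts as a hit. H9-C8 at the transition state, 1.45 Å, and H9-C9, 1.43 Å, are about the same.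

The height of the climb comes next. Unless something else is named, an energy here is an electronic energy at M06-2X/def2-TZVP on geometries from B3LYP-D3(BJ)/def2-SVP in the gas phase, and a barrier is counted from the reactant at its lowest located minimum. Going from the gas phase to the SMD (solvation model based on density) continuum model of acetonitrile at B3LYP-D3(BJ)/def2-SVP, in electronic energy, raises the barrier, counted from the reactant at its lowest located minimum, by 1.6 kcal/mol. Going from the gas phase to the SMD (solvation model based on density) continuum model of toluene at B3LYP-D3(BJ)/def2-SVP, in electronic energy, moves the barrier, counted from the reactant at its lowest located minimum, by 0.8 kcal/mol, which counts as about the same. Across the levels of theory, the barrier in electronic energy above the reactant at its lowest located minimum in the gas phase, always with the saddle point and the minima on both sides as optimised at B3LYP-D3(BJ)/def2-SVP, comes to 35.0 kcal/mol at B3LYP-D3(BJ)/def2-SVP, 36.8 kcal/mol at B3LYP/6-31G(d), 37.1 kcal/mol at ωB97X-D/6-311+G(d,p), 36.2 kcal/mol at ωB97X-D/def2-SVP and 38.7 kcal/mol at M06-2X/def2-TZVP. The blind forecast of 38.0 kcal/mol for the barrier in electronic energy above the reactant at its lowest located minimum at M06-2X/def2-TZVP//B3LYP-D3(BJ)/def2-SVP in the gas phase was 0.7 kcal/mol too low, which counts as a hit. Between the two sides of the step the calculation places a reaction energy of -0.3 kcal/mol in electronic energy between the separate, relaxed molecules of the two sides at M06-2X/def2-TZVP//B3LYP-D3(BJ)/def2-SVP in the gas phase.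

The electronic structure of the saddle point remains to be read. Bond orders are Wiberg bond orders in the IAO basis and charges are IAO charges, at B3LYP-D3(BJ)/def2-SVP. The donating carbon has -0.29 e on C9 at the reactant end of the path and -0.25 e on C9 at the transition state. The receiving carbon has -0.14 e on C8 at the reactant end of the path and -0.21 e on C8 at the transition state. The hydrogen in transit has 0.16 e on H9 at the reactant end of the path and 0.15 e on H9 at the transition state.

The saddle point also holds a bond order of 0.43 for H9-C8 and a bond order of 0.45 for H9-C9. Along the carbon chain it has a bond order of 1.38 for C9-C4 and a bond order of 1.51 for C6-C2. The same chain has a bond order of 1.41 for C4-C6 and a bond order of 1.30 for C2-C8. Set against the two ends of the path, H9-C8 has made 47% of its change in bond order, and H9-C9 has made 51% of its change in bond order. The two forming and breaking bonds have made 49% of their change in bond order on average. The calculation assigns the step a synchronicity of 0.96 at the transition state. The blind forecast that the transition state would be central holds: the transition state is central.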